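`COC(=O)[c:5]1nc[cH:3][n:7][n:2]1.C[C:6]#[CH:1]`

An ester group on C5 and a methyl group on C6 stand at two of the reacting atoms of `COC(=O)[c:5]1nc[cH:3][n:7][n:2]1.C[C:6]#[CH:1]>>COC(=O)[c:5]1nc[cH:3][cH:1][c:6]1C.[N:7]#[N:2]`. As drawn, from left to right, this step is a Diels-Alder reaction of a triazine or pyridazine with an alkyne in which dinitrogen leaves in the same kinetic step. From the saddle point the path followed at this level leads down to the aromatic ring and dinitrogen and passes the bicyclic adduct's geometry without stopping at a minimum.

What are the two molecules on the left? `COC(=O)[c:5]1nc[cH:3][n:7][n:2]1` is the methyl ester of a triazine, a six-membered ring with three nitrogens. In this ring N2 and N7 are neighbours, C5 is bonded to N2 and to the third nitrogen, and C3 is bonded to N7. `[CH:1]#[C:6]C` is propyne, with C6 and C1 joined by the triple bond.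

What sits at the other two reacting atoms? C3 and C1 each bear one hydrogen.

What are the two molecules on the right? `COC(=O)c1ncccc1C` is a methyl ester of pyridine, with one nitrogen in its six-membered ring and a methyl group on the carbon next to the ester-bearing carbon. `[N:7]#[N:2]` is dinitrogen, N2 and N7 joined by a triple bond.

Which bonds differ between the two sides? Two bonds form, C5-C6 and C3-C1, and two break, C5-N2 and N7-C3. The former alkyne carbons C6 and C1 now stand in the ring, between C5 and C3.

The geometries come from B3LYP-D3(BJ)/def2-SVP and stay the same at both levels; the energies are electronic, in the gas phase; by reaction energy is meant the difference between the separate, relaxed molecules of the two sides. This step's reaction energy reads -101.9 kcal/mol at B3LYP-D3(BJ)/def2-SVP and -103.2 kcal/mol at ωB97M-V/def2-TZVP, a shift of -1.3 kcal/mol. For this class (156 counted steps), the median shift is -2.1 kcal/mol and eight of ten fall between -3.2 kcal/mol and -1.1 kcal/mol; this step is among those counted and lies inside that span. For a further step in this class, the reaction energy at ωB97M-V/def2-TZVP is estimated as the one at B3LYP-D3(BJ)/def2-SVP less 2.1 kcal/mol, with a margin of 1.1 kcal/mol (how far the span above reaches from its median); the margin is on the shift between the two levels alone, not on how accurate either level is. Worked on this step, -101.9 kcal/mol less 2.1 kcal/mol makes -104.0 kcal/mol, against -103.2 kcal/mol at ωB97M-V/def2-TZVP; 0.8 kcal/mol apart, inside the margin.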